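`C[C:2](=[O:3])[C:6](C1CCC1)=[C:1]=[O:4].C[C:5](C(F)(F)F)=[O:9]`

The bonds to make are O3-C5 and C1-O9, and the drawing to read them from is `C[C:2](=[O:3])[C:6](C1CCC1)=[C:1]=[O:4].C[C:5](C(F)(F)F)=[O:9]>>C[C:2]1=[C:6](C2CCC2)[C:1](=[O:4])[O:9][C@:5](C)(C(F)(F)F)[O:3]1`. The step drawn here, read from left to right, is a [4+2] cycloaddition of an alpha-oxoketene with a carbonyl compound to a 1,3-dioxin-4-one.

Left-hand molecule: `C[C:2](=[O:3])[C:6](=[C:1]=[O:4])C1CCC1`. Its ketene unit runs from C6 through C1 to O4, with a double bond C6-C1 and a double bond C1-O4. C6 carries two groups. One is a cyclobutyl group, a four-membered carbon ring attached through one of its carbons. The other is an acetyl group whose carbon is C2, and C2 holds a methyl group and the carbonyl oxygen O3. Reading along O3, C2, C6, C1 gives a four-atom chain with a double bond at each end and a single bond C2-C6 in the middle.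

Right-hand molecule: `C[C:5](=[O:9])C(F)(F)F`, a ketone. Its carbonyl carbon C5 is double-bonded to O9 and carries a methyl group and a trifluoromethyl group.

The pairing is O3 with C5 and O9 with C1, so the ketone's two carbonyl atoms bridge the two ends of the chain. O3-C5 forms and C1-O9 forms. Nothing breaks outright; the remaining changes stay between atoms that are already bonded. O3-C2 drops to a single bond, C5-O9 drops to a single bond, C6-C1 drops to a single bond, and C2-C6 rises to a double bond.

New in the product `C[C:2]1=[C:6](C2CCC2)[C:1](=[O:4])[O:9][C@:5](C)(C(F)(F)F)[O:3]1` is a six-membered ring of O3, C5, O9, C1, C6 and C2. C5 now bears both ring oxygens beside its methyl and trifluoromethyl groups and is drawn as a stereocentre. C1 bears O9 and keeps O4 as a carbonyl oxygen.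

Counted from the separated molecules; in this class two molecules meet at the saddle point; all at B3LYP-D3(BJ)/def2-SVP in the gas phase, the geometries and harmonic frequencies too. Vibrations keep half a quantum each even at absolute zero: the zero-point energy; its change on the way to the saddle point goes into the barrier. A correction of +1.6 kcal/mol leads from 3.1 kcal/mol in electronic energy to 4.7 kcal/mol with zero-point energy. 66 reactions of the class are counted: their median correction is +1.8 kcal/mol, and four of five run from +1.4 kcal/mol to +2.2 kcal/mol. A margin of 0.4 kcal/mol around the electronic barrier plus 1.8 kcal/mol took in at least four in five of these reactions: keep it for a further reaction. Here: 3.1 kcal/mol plus 1.8 kcal/mol makes 4.9 kcal/mol, against 4.7 kcal/mol computed: 0.2 kcal/mol apart, inside the margin.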